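On seeing `COC(=O)C[N+:5](=[CH2:4])[O-:6].CO/[CH:3]=[CH:1]/C#N>>COC(=O)C[N:5]1[CH2:4][C@H:1](C#N)[C@@H:3](OC)[O:6]1`, the forecaster thought of the alkene as pushed at one end and pulled at the other.

As drawn, from left to right, this step is a 1,3-dipolar cycloaddition of a nitrone to an alkene.

Partner A is `[CH2:4]=[N+:5]([O-:6])CC(=O)OC`, which bears C4, N5 and O6, and partner B is `CO/[CH:3]=[CH:1]/C#N`, which bears C1 and C3. In partner A, C4 carries only hydrogens, O6 bears the formal negative charge and N5 the formal positive one. The side chain with the ester group hangs on N5 and stays outside the ring that forms. In partner B, C3 carries the methoxy group and C1 the cyano group. Two bonds form, C4-C1 and O6-C3, and a ring of five atoms closes through N5, C4, C1, C3 and O6. C4-N5 and C1-C3, both drawn double, drop to single bonds.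

The forecaster reasoned that the methoxy group left C3 with partial positive character. It argued, mistakenly, that the cyano group made C1 the electrophilic carbon for a nucleophilic C4; a cyano group makes the far carbon, here C3, the electrophilic one. O6 was thought to be the better donor end of the nitrone. The forecaster expected a clearly uneven transition state, with C4-C1 the more advanced of the new bonds. O6-C3 should lag and stay longer, on the mistaken premise that an oxygen-bearing carbon should resist the approach of another heteroatom; a nitrone's oxygen usually bonds to that very carbon of an enol ether. The forecaster took the methoxy end to be electron-rich, probably wrongly, as that group enriches C1 rather than C3, and judged that this end would resist bond formation and raise the barrier somewhat. The bonds should still be long at the transition state, and that transition state should be early.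

How long is the carbon-carbon contact at the saddle point? The finished ring has a C4-C1 distance of 1.56 Å at the product end of the path, and the optimised saddle point has a C4-C1 distance of 2.20 Å at the transition state. The forecast of 2.15 Å for C4-C1 proved 0.05 Å too short, which counts as a hit.

And the contact at the oxygen end of partner A? In the ring the calculation has an O6-C3 distance of 1.42 Å at the product end of the path, while the saddle point shows an O6-C3 distance of 2.04 Å at the transition state. The forecast of 2.40 Å for O6-C3 proved 0.36 Å too long.

How far have the bonds come at that point? By bond order is meant the Wiberg bond order in the IAO basis, by charge the IAO charge, at B3LYP-D3(BJ)/def2-SVP. Along the path the bonds change in one stage. The bond order of C4-C1 at the transition state, 0.38, and that of O6-C3, 0.37, are about the same. Inside the two partners, the saddle point has C4-N5 with a bond order of 1.39 at the transition state, C1-C3 with a bond order of 1.34 and N5-O6 with a bond order of 1.16. C4-C1 has covered 39% of the way to its product bond order, and O6-C3 has covered 37% of the way to its product bond order. The transition state is more even than forecast, and the guess that O6-C3 would stay the longer contact did not hold. On average the two forming bonds stand at 38% of their change in bond order. The blind forecast that the transition state would be early holds: the saddle point is early.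

What happens to the charges on the two reacting atoms of partner A? At C4 the path opens with a charge of -0.23 e on C4 at the reactant end of the path and arrives at a charge of -0.15 e on C4 at the transition state. At O6 it opens with a charge of -0.52 e on O6 at the reactant end of the path and arrives at a charge of -0.46 e on O6 at the transition state.

What does it cost to bring the partners into this shape, and what comes back? From here on the question is one of energy, and unless something else is named, barriers are counted from the complex of the two partners and given in enthalpy, in the gas phase, at ωB97M-V/def2-TZVP//B3LYP-D3(BJ)/def2-SVP. The electronic distortion energy of partner B at B3LYP-D3(BJ)/def2-SVP in the gas phase, 12.1 kcal/mol, is smaller than that of partner A, 15.6 kcal/mol. Once the two are in place, the calculation has an electronic interaction energy of -27.5 kcal/mol between the two distorted partners at the transition state at B3LYP-D3(BJ)/def2-SVP in the gas phase.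

Where does the step end? The ring lies at the close of the path, with a reaction energy that comes to -27.9 kcal/mol between the minima at the two ends of the path, in enthalpy at ωB97M-V/def2-TZVP//B3LYP-D3(BJ)/def2-SVP in the gas phase.

That leaves the height of the pass itself. On the geometries optimised at B3LYP-D3(BJ)/def2-SVP, the saddle point's and those of the minima on both sides, the barrier in enthalpy above the complex of the two partners in the gas phase comes to 12.3 kcal/mol at B3LYP-D3(BJ)/def2-SVP, 15.2 kcal/mol at B3LYP-D3(BJ)/def2-TZVP, 10.1 kcal/mol at PBE0-D3(BJ)/def2-SVP, 13.4 kcal/mol at ωB97X-D/def2-SVP and 14.7 kcal/mol at ωB97M-V/def2-TZVP. The blind forecast of 22.0 kcal/mol for the barrier in enthalpy above the complex of the two partners at ωB97M-V/def2-TZVP//B3LYP-D3(BJ)/def2-SVP in the gas phase proved 7.3 kcal/mol too high.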